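`Cl[C:5]#[N+:2][N-:4]c1ccccc1.C[C:3]#[CH:1]>>C[c:3]1[n:4](-c2ccccc2)[n:2][c:5](Cl)[cH:1]1`

`Cl[C:5]#[N+:2][N-:4]c1ccccc1.CO[C:3]#[CH:1]>>CO[c:3]1[n:4](-c2ccccc2)[n:2][c:5](Cl)[cH:1]1`

One class holds both reactions shown: taken from left to right as drawn, either one is a 1,3-dipolar cycloaddition of a nitrile imine to an alkyne.

The methyl member and the methoxy member differ in one group, the one on C3: a methyl group in the methyl member, and a methoxy group, bound through its oxygen, in the methoxy member. The left-hand side of each reaction holds two separate molecules. One of them is common to both members: the nitrile imine, a chain of C5, N2 and N4 with chlorine on C5, a phenyl group on N4, a triple bond C5-N2, a formal positive charge on N2 and a formal negative charge on N4. The other is the alkyne, with a triple bond C1-C3, hydrogen on C1 and the varied group on C3. The right-hand side of each reaction holds one molecule, with a ring of five atoms, C3, N4, N2, C5 and C1, and no formal charges. Two bonds stand on the right-hand side that the left-hand side lacks: C5-C1 and N4-C3. No bond between two atoms is gone; C5-N2 and C1-C3, triple on the left-hand side, are ring bonds on the right-hand side. The varied group sits directly on C3, an atom whose bonds change: on an alkyne carbon on the left-hand side, and on the ring atom between N4 and C1 on the right-hand side.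

At neither level is a structure relaxed again: reactants and products stand as optimised at B3LYP-D3(BJ)/def2-SVP; reaction energies are ranked with their signs, the more negative being the lower, and not ranked at 1.0 kcal/mol or less apart; gas phase and electronic energy are common to the four reaction energies; either member's reaction energy is a difference between the separate, relaxed molecules of the two sides: right-hand side less left-hand side.

At M06-2X/def2-TZVP the methyl member shows a reaction energy of -111.3 kcal/mol, the methoxy member one of -119.8 kcal/mol, so that the methoxy member lies 8.5 kcal/mol lower.

At ωB97M-V/def2-TZVP the reaction energy of the methyl member is -115.6 kcal/mol and that of the methoxy member -124.6 kcal/mol: a difference of 9.0 kcal/mol, and the methoxy member lies lower.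

The methoxy member's reaction energy less the methyl member's equals the energy of an exchange on paper, in which the methoxy member's reaction runs forwards and the methyl member's backwards.

The shifts from M06-2X/def2-TZVP to ωB97M-V/def2-TZVP are -4.3 kcal/mol (the methyl member) and -4.8 kcal/mol (the methoxy member); the difference was -8.5 kcal/mol and becomes -9.0 kcal/mol: a change of 0.5 kcal/mol.

Within the class (190 counted pairs from 199 reactions), one reaction energy shifts by 4.2 kcal/mol and a pair's difference by 0.3 kcal/mol (median sizes); in eight pairs out of ten the difference changes by 0.6 kcal/mol at most; 137 pairs can be ranked at M06-2X/def2-TZVP, and at ωB97M-V/def2-TZVP the ranking is unchanged in 130, reversed in none and lost, as too close, in 7; this pair is one of the pairs counted for the class.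

For one more pair from the class, carry the difference at M06-2X/def2-TZVP over unchanged; eight times out of ten the difference at ωB97M-V/def2-TZVP lies within 0.6 kcal/mol of that; in 130 of the 137 ranked pairs the lower member stays the same; one reaction energy alone shifts by 4.2 kcal/mol in the median, at least double the 0.3 kcal/mol of a difference; the counts compare one setting with the other and give no verdict on either level.

In this pair the difference changes by 0.5 kcal/mol, within the rule's 0.6 kcal/mol; and the methoxy member keeps the lower reaction energy from M06-2X/def2-TZVP to ωB97M-V/def2-TZVP.

How often such an estimate holds was counted on some computed cases of the class; for further cases it may hold less often.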